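`c1ccc([C:6]#[N+:5][S-:7])cc1.C1CC1[CH:8]=[CH2:2]`

Two bonds have to be made, C6-C8 and S7-C2, in the reaction `c1ccc([C:6]#[N+:5][S-:7])cc1.C1CC1[CH:8]=[CH2:2]>>c1ccc([C:6]2=[N:5][S:7][CH2:2][C@H:8]2C2CC2)cc1`. On the left, C6 carries the phenyl ring and is joined by a triple bond to N5, which bears the formal positive charge. N5 is bonded in turn to S7, which bears the formal negative charge. The second molecule holds the double bond C8-C2, with the cyclopropyl group on C8 and a methylene end at C2.

On the right, C6-N5 is drawn as a double bond and C8-C2 drops to a single bond. Nothing drawn comes apart: each atom stays linked to its old neighbours. The new bonds join the two ends of the three-atom chain C6, N5, S7 to the carbons C8 and C2. C6-C8 closes one side of the ring and S7-C2 closes the other. The product carries a five-membered ring that holds one nitrogen and one sulfur, bonded to each other. As drawn, the phenyl ring stays on C6 and the cyclopropyl group stays on C8.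

As drawn, from left to right, this step is a 1,3-dipolar cycloaddition of a nitrile sulfide to an alkene.

To follow the step, energies and bond orders are needed. What follows is electronic energy at B3LYP-D3(BJ)/def2-SVP in the gas phase, with each barrier counted from the complex of the two partners, wherever nothing else is named. The bond orders are of Wiberg's kind, in the IAO basis and the charges are IAO charges.

The atoms to watch are C6 and C8 on one side, S7 and C2 on the other. The point at 24% of the stretch of the path in which the bonds change has an electronic energy at B3LYP-D3(BJ)/def2-SVP in the gas phase of 13.9 kcal/mol above the complex of the two partners, with 2.43 Å for C6-C8 (bond order 0.14), 2.78 Å for S7-C2 (0.16).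

Where does the transition state lie? The transition state lies at 39% of the stretch of the path in which the bonds change.

How high is the barrier there? The calculation gives a 15.6 kcal/mol barrier at B3LYP-D3(BJ)/def2-SVP in the gas phase, in electronic energy, above the complex of the two partners, beside a 17.8 kcal/mol barrier at ωB97M-V/def2-TZVP//B3LYP-D3(BJ)/def2-SVP in the gas phase, in electronic energy, above the complex of the two partners.

How far have the two forming bonds moved at that point? The two forming bonds have made 30% of their change in bond order at the transition state, on average: by that measure (under 40% early, over 60% late) it is early; where it lies on the way, in per cent of the stretch, is another measure.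

The path runs in one stage.

The next look goes to C6-C8 and S7-C2 once again. The point at 74% of the stretch of the path in which the bonds change has an electronic energy at B3LYP-D3(BJ)/def2-SVP in the gas phase of 1.4 kcal/mol below the complex of the two partners, with 1.78 Å for C6-C8 (bond order 0.80), 2.37 Å for S7-C2 (0.75). At 74% of that stretch the path is not yet at its end: the energy there lies 32.4 kcal/mol above the minimum at the product end of the path. In the calculation the step has a reaction energy of -33.8 kcal/mol at B3LYP-D3(BJ)/def2-SVP in the gas phase, in electronic energy, between the minima at the two ends of the path. On the same geometries the more reliable ωB97M-V/def2-TZVP gives this step a reaction energy of -43.6 kcal/mol.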